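We have a five-membered ring on the board, and the step reads `CN1[CH2:6][CH:7]=[C:4](c2cccnc2)[CH2:8]1>>Cn1[cH:6][cH:7][c:4](-c2cccnc2)[cH:8]1.[H][H]`. C6 carries H6 and C8 carries H8, and both carbons are bonded to the ring nitrogen, which bears a methyl group. C4 carries the pyridyl ring and stands between C7 and C8. As drawn, from left to right, this step is a loss of dihydrogen from a five-membered ring (a 1,4-elimination across the ring). H6-H8 forms, while H6-C6 and C8-H8 break, and C6-C7 and C4-C8 gain double-bond character as C4-C7 loses some.

How hard should this be? The forecaster reasoned that H6-C6 and C8-H8 should have to stretch a long way for H6-H8 to form. It reasoned that two hydrogens forced toward each other across the ring should make a demanding arrangement at the saddle point. It expected the forming pyrrole to help the barrier only slightly. The forecaster reasoned that losing H6-C6 and C8-H8 should be set against gaining H6-H8 and a further pi bond. It expected the products to lie above the reactant in bare electronic energy.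

Let us fix our terms at this point: the level is ωB97M-V/def2-TZVP//B3LYP-D3(BJ)/def2-SVP in the gas phase and the energies are given in electronic energy, unless something else is named; a barrier is counted from the reactant at its lowest located minimum. For the climb to the saddle point, the calculation gives a barrier in electronic energy above the reactant at its lowest located minimum at ωB97M-V/def2-TZVP//B3LYP-D3(BJ)/def2-SVP in the gas phase that comes to 47.9 kcal/mol. On the height of this saddle point, the blind forecast of 46.0 kcal/mol for the barrier in electronic energy above the reactant at its lowest located minimum at ωB97M-V/def2-TZVP//B3LYP-D3(BJ)/def2-SVP in the gas phase lies 1.9 kcal/mol under the calculated value and counts as a hit.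

Now we walk along the ladder of energies for that same saddle point. The next rung carries a barrier in electronic energy with zero-point energy above the reactant at its lowest located minimum at ωB97M-V/def2-TZVP//B3LYP-D3(BJ)/def2-SVP in the gas phase that comes to 43.4 kcal/mol. Beyond it we write down a barrier in enthalpy above the reactant at its lowest located minimum at ωB97M-V/def2-TZVP//B3LYP-D3(BJ)/def2-SVP in the gas phase that comes to 42.9 kcal/mol.

The free energy of activation is the difference in Gibbs free energy between the saddle point and the reactant. Its opening entry on our board is a barrier in free energy (harmonic, 1 atm) above the reactant at its lowest located minimum at ωB97M-V/def2-TZVP//B3LYP-D3(BJ)/def2-SVP in the gas phase that comes to 44.0 kcal/mol. The other standard state brings a barrier in free energy (harmonic, 1 M) above the reactant at its lowest located minimum at ωB97M-V/def2-TZVP//B3LYP-D3(BJ)/def2-SVP in the gas phase that comes to 44.0 kcal/mol. Then come the low modes, with a barrier in free energy (low modes after Grimme, 1 atm) above the reactant at its lowest located minimum at ωB97M-V/def2-TZVP//B3LYP-D3(BJ)/def2-SVP in the gas phase that comes to 43.8 kcal/mol. The final rung of the ladder is a barrier in free energy (low modes after Grimme, 1 M) above the reactant at its lowest located minimum at ωB97M-V/def2-TZVP//B3LYP-D3(BJ)/def2-SVP in the gas phase that comes to 43.8 kcal/mol.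

Where does the count begin? The path has a minimum of its own at the reactant end, and that gives us a second starting point to write up. Beside our earlier entries we place a barrier in electronic energy above the minimum at the reactant end of the path at ωB97M-V/def2-TZVP//B3LYP-D3(BJ)/def2-SVP in the gas phase that comes to 47.8 kcal/mol.

That leaves the place where the step leads, the pyrrole and dihydrogen. We begin with a reaction energy of 2.9 kcal/mol in electronic energy between the minima at the two ends of the path at B3LYP-D3(BJ)/def2-SVP in the gas phase. Next to it stands a reaction energy of 4.7 kcal/mol in electronic energy between the minima at the two ends of the path at ωB97M-V/def2-TZVP//B3LYP-D3(BJ)/def2-SVP in the gas phase. The board closes with a reaction energy of 6.0 kcal/mol in electronic energy between the separate, relaxed molecules of the two sides at ωB97M-V/def2-TZVP//B3LYP-D3(BJ)/def2-SVP in the gas phase. The blind forecast of 6.0 kcal/mol for the reaction energy in electronic energy between the separate, relaxed molecules of the two sides at ωB97M-V/def2-TZVP//B3LYP-D3(BJ)/def2-SVP in the gas phase is exactly the calculated value and counts as a hit.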